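Let us put `[CH2:11]=[CH:2][CH2:8][O:6][c:1]1[cH:10][cH:4][cH:3]cc1CC` on the board and read it as drawn. A benzene ring carries an ether oxygen, O6, on C1. One neighbour of C1 in the ring bears an ethyl group; the other neighbour, C10, bears only a hydrogen. On the far side of O6 we have an allyl group: the methylene C8, then C2, then the terminal methylene C11.

Now the product, `[CH2:8]=[CH:2][CH2:11][C@@H:10]1[CH:4]=[CH:3]C=C(CC)[C:1]1=[O:6]`. The allyl group has turned end for end. C10-C11 forms, and O6-C8 breaks. Around these two events the drawn bonds shift along: C1-O6 rises to a double bond, a carbonyl group; C8-C2 rises to a double bond, while C2-C11 drops to a single bond. C10 becomes a saturated carbon and a stereocentre, holding its hydrogen and the new allyl chain. What remains of the six-membered carbon ring is a cyclohexadienone, with the ethyl group still next to the carbonyl carbon.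

At the saddle point, six of the labelled atoms, C1, O6, C8, C2, C11 and C10, form a ring, and the optimised structure has it as a boat. A bond that changes lies outside that ring as well, on the C3 and C4 side.

What do we want to know? How high is the climb to this saddle point, and where does the dienone lie relative to the ether? And how much does the answer depend on the level we ask? A word on conventions: the level is B3LYP-D3(BJ)/def2-SVP in the gas phase and the energies are given in electronic energy, unless something else is named; a barrier is counted from the reactant at its lowest located minimum.

With the geometry's own level, we have a 36.7 kcal/mol barrier in electronic energy above the reactant at its lowest located minimum at B3LYP-D3(BJ)/def2-SVP in the gas phase. For the dienone, the same treatment yields a reaction energy in electronic energy between the separate, relaxed molecules of the two sides at B3LYP-D3(BJ)/def2-SVP in the gas phase that comes to 9.5 kcal/mol.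

The other levels are single points on those optimised structures, saddle point and minima alike. We take the nearest name to begin with: going from B3LYP-D3(BJ)/def2-SVP to B3LYP/def2-SVP//B3LYP-D3(BJ)/def2-SVP, in electronic energy in the gas phase, raises the barrier, counted from the reactant at its lowest located minimum, by 3.2 kcal/mol. There the calculation finds a 39.9 kcal/mol barrier in electronic energy above the reactant at its lowest located minimum at B3LYP/def2-SVP//B3LYP-D3(BJ)/def2-SVP in the gas phase, and alongside it a reaction energy in electronic energy between the separate, relaxed molecules of the two sides at B3LYP/def2-SVP//B3LYP-D3(BJ)/def2-SVP in the gas phase that comes to 11.1 kcal/mol.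

Next we keep the method's name and exchange the basis set: going from B3LYP-D3(BJ)/def2-SVP to B3LYP-D3(BJ)/6-31G(d)//B3LYP-D3(BJ)/def2-SVP, in electronic energy in the gas phase, lowers the barrier, counted from the reactant at its lowest located minimum, by 1.6 kcal/mol. That leaves us with a 35.1 kcal/mol barrier in electronic energy above the reactant at its lowest located minimum at B3LYP-D3(BJ)/6-31G(d)//B3LYP-D3(BJ)/def2-SVP in the gas phase, and for the dienone a reaction energy in electronic energy between the separate, relaxed molecules of the two sides at B3LYP-D3(BJ)/6-31G(d)//B3LYP-D3(BJ)/def2-SVP in the gas phase that comes to 8.2 kcal/mol.

Then a different name with the original basis set: going from B3LYP-D3(BJ)/def2-SVP to ωB97X-D/def2-SVP//B3LYP-D3(BJ)/def2-SVP, in electronic energy in the gas phase, raises the barrier, counted from the reactant at its lowest located minimum, by 8.7 kcal/mol. The reaction energy we write beside it is a reaction energy in electronic energy between the separate, relaxed molecules of the two sides at ωB97X-D/def2-SVP//B3LYP-D3(BJ)/def2-SVP in the gas phase that comes to 8.3 kcal/mol.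

One level remains on our board: going from B3LYP-D3(BJ)/def2-SVP to M06-2X/6-311+G(d,p)//B3LYP-D3(BJ)/def2-SVP, in electronic energy in the gas phase, raises the barrier, counted from the reactant at its lowest located minimum, by 7.3 kcal/mol. For the dienone it returns a reaction energy in electronic energy between the separate, relaxed molecules of the two sides at M06-2X/6-311+G(d,p)//B3LYP-D3(BJ)/def2-SVP in the gas phase that comes to 9.2 kcal/mol. The entry for the climb is a 44.0 kcal/mol barrier in electronic energy above the reactant at its lowest located minimum at M06-2X/6-311+G(d,p)//B3LYP-D3(BJ)/def2-SVP in the gas phase.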